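The bonds to be broken in `C[N:3]1[C:7](=[O:8])[C:9](=[O:5])[CH:1]=[C:10]1c1ccc(Br)cc1>>C/[N:3]=[C:10](\c1ccc(Br)cc1)[CH:1]=[C:9]=[O:5].[C-:7]#[O+:8]` are N3-C7 and C7-C9, and the drawing shows no bond forming between atoms that were previously unconnected. As drawn, from left to right, this step is a loss of carbon monoxide from a pyrrole-2,3-dione to an imidoylketene. The reactant is a single neutral molecule built on a five-membered ring of one nitrogen and four carbons, with two adjacent carbonyl groups and one carbon-carbon double bond. N3 carries a methyl group and is bonded to the amide carbon C7, which bears O8 and is joined on its other side to the ketone carbon C9, which bears O5. C1 carries one hydrogen, C10 carries a bromophenyl group with the bromine para to the point of attachment, and C1-C10 is the double bond of the ring. The product side holds two molecules. One is carbon monoxide, made up of C7 and O8 alone: C7-O8 is drawn as a triple bond, with a formal negative charge on C7 and a formal positive charge on O8. The other is the imidoylketene, an open chain with the ring gone. In this chain, N3-C10 rises to a double bond, and C10 is now an imine carbon. C1-C10 drops to a single bond. C9-C1 rises to a double bond, and C9 is the central carbon of the ketene unit, doubly bonded to both C1 and O5. The class is one in which one molecule becomes two; everything here is at B3LYP-D3(BJ)/def2-SVP in the gas phase, the geometries and harmonic frequencies too; each reaction energy is the difference between the separate, relaxed molecules of the two sides: what the product side has, less what the reactant side has. The correction of this step is -5.1 kcal/mol: its reaction energy is 41.9 kcal/mol in electronic energy and 36.8 kcal/mol with zero-point energy. The correction is a change in zero-point energy, the energy that every vibration keeps even at absolute zero: one molecule ends as two, so some vibrations have turned into free motion, and the product side holds less zero-point energy. Across all classes, over 8,144 computed steps in which one molecule becomes two (none larger than 24 non-hydrogen atoms), the median of the corrections is -3.8 kcal/mol and four in five fall between -5.0 kcal/mol and -2.4 kcal/mol; for a step whose class is not counted, that gives: electronic reaction energy less 3.8 kcal/mol, margin 1.4 kcal/mol. In this one class 226 steps are counted: median correction -4.8 kcal/mol, four fifths of them between -5.1 kcal/mol and -4.6 kcal/mol; the step told here stands at the lower end of that range. The class's rule gives a further step's reaction energy with zero-point energy as its electronic reaction energy less 4.8 kcal/mol, give or take 0.3 kcal/mol (how far that range reaches from its median); the margins told here describe the correction's spread, not the reaction energy's accuracy. Worked on this step, the rule by the count of molecules gives 38.1 kcal/mol; computed: 36.8 kcal/mol; 1.3 kcal/mol apart, inside the count's margin of 1.4 kcal/mol. Worked with the class's median, 41.9 kcal/mol less 4.8 kcal/mol comes to 37.1 kcal/mol, 0.3 kcal/mol from the computed 36.8 kcal/mol, inside the class's margin of 0.3 kcal/mol; of the two the class's rule lands nearer. On the same geometries the more reliable ωB97M-V/def2-TZVP gives this step an electronic reaction energy of +30.8 kcal/mol.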